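I start with what is drawn. The methyl member is `C[C:1](C[C:4](=O)[OH:5])=[C:2](N)N`. The amino member is `N[C:2](N)=[C:1](N)C[C:4](=O)[OH:5]`. In each, C1 and C2 share a double bond. C2 carries two amino groups. C1 carries a methylene link to the acid carbon C4, and C4 holds the hydroxyl oxygen O5. The one group that varies sits on C1 itself, an atom that takes on a new bond.

I list what must happen. C4-C1 forms and closes a ring of three atoms. C2-O5 forms. C4-O5 breaks. The reacting atoms C1, C2, O5 and C4 make a ring of four atoms at the transition state. The product of the methyl member is `C[C@]1(C(N)(N)O)CC1=O`, that of the amino member `NC(N)(O)C1(N)CC1=O`.

I note what one would expect from the structures alone. The forecaster reasoned that a methyl group on C1 would do little to the charge pattern. The forecaster argued that an amino group on C1 would push electron density toward C2 and support positive charge growing there as O5 moves over, though the second claim is probably mistaken, since that group's nitrogen loses its conjugation with C2 as C1 bonds to C4 and becomes saturated. It reasoned that the nitrogen's hydrogens could also contact an oxygen in the cyclic transition state. The forecaster thought that nitrogen's inductive pull at C1 and its place on the small ring of the product would take back part of that gain. On balance the amino member was expected to have the easier climb, by a limited margin.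

I need energies now, and a convention for them: barriers are counted from the minimum at the reactant end of the path; unless something else is named they are given in electronic energy, in the gas phase, at ωB97M-V/def2-TZVP//B3LYP-D3(BJ)/def2-SVP. On the two barriers, the blind forecast that the amino member would have the lower barrier does not hold: the barrier in electronic energy above the minimum at the reactant end of the path at ωB97M-V/def2-TZVP//B3LYP-D3(BJ)/def2-SVP in the gas phase for the methyl member, 66.8 kcal/mol, is lower than that for the amino member, 68.1 kcal/mol. The calculation gives the difference directly: the barrier in electronic energy above the minimum at the reactant end of the path at ωB97M-V/def2-TZVP//B3LYP-D3(BJ)/def2-SVP in the gas phase of the amino member lies 1.3 kcal/mol above that of the methyl member. On its size, the blind forecast of 2.0 kcal/mol for the gap by which the amino member would lie below the other, both barriers taken in electronic energy above the minimum at the reactant end of the path at ωB97M-V/def2-TZVP//B3LYP-D3(BJ)/def2-SVP in the gas phase, came out 3.3 kcal/mol too large.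

Now I look at the transition states. One definition is needed: by bond order is meant the Wiberg bond order in the IAO basis, at B3LYP-D3(BJ)/def2-SVP. The varied group stands on C1. I ask about C4-C1 and its partners. For one, at the transition state of the methyl member, C2-O5 is less advanced than C4-C1, and at the transition state of the methyl member, C4-C1 is further along than C4-O5. For the other, at the transition state of the amino member, C2-O5 is less advanced than C4-C1, and C4-C1 is further along than C4-O5 at the transition state of the amino member. Next I check the two bonds to O5. The calculation gives that C2-O5 at the transition state of the methyl member, 1.97 Å, is longer than C4-O5, 1.83 Å. Likewise, C4-O5 at the transition state of the amino member, 1.81 Å, is shorter than C2-O5, 1.98 Å. Setting the two side by side, the two members are about the same in the C4-C1 distance, the C2-O5 distance, the C4-O5 distance, the mean share of their change in bond order that the three forming and breaking bonds have made and the synchronicity, all at the transition state. As for position on the path, the transition state is late in both members. Where does the step end? By the calculation, the reaction energy in electronic energy between the minima at the two ends of the path at ωB97M-V/def2-TZVP//B3LYP-D3(BJ)/def2-SVP in the gas phase for the methyl member, 39.7 kcal/mol, and that for the amino member, 38.8 kcal/mol, are about the same.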